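What has to happen in `[CH:1]#[N+:8][CH2-:6].CCS[CH:7]=[CH2:4]>>CCS[C@H:7]1[CH:1]=[N:8][CH2:6][CH2:4]1`, and how high is the barrier, from one setting to another?

Start with the bonds. C1-C7 has to form and C6-C4 has to form, which makes two new bonds, and none breaks. C7-C4 drops to a single bond: it is the double bond of the reactant `C=CSCC`, and in the product `CCS[C@H]1C=NCC1` it is a ring bond.

Now read each reactant in turn. In `[CH:1]#[N+:8][CH2-:6]` three atoms make a chain: C1, N8, C6. C1 carries one hydrogen and is triply bonded to N8. N8 bears a formal plus charge, and C6 is a methylene end with a formal minus charge. The chain therefore has two ends, C1 and C6, and these are the atoms that take up the new bonds.

In `[CH2:4]=[CH:7]SCC` an ethyl group is joined through sulfur to C7, and C7 is double-bonded to C4, a terminal methylene carbon. That pair is the other component: two atoms, each receiving one new bond.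

The labels give the pairing. C1 joins C7, the carbon that carries sulfur, and C6 joins C4, the methylene end. The three-atom chain thus adds across the double bond, and a ring closes. The product is a five-membered ring of four carbons and one nitrogen. Walk around it: C7, C1, N8, C6, C4, and back to C7.

Look at what each atom holds in the product. C1 keeps its hydrogen and is double-bonded to N8, where the reactant has a triple bond. N8 is still attached to C6, and neither formal charge remains as drawn. C7 holds four different neighbours, namely hydrogen, sulfur, C1 and C4, and the product is drawn with one defined configuration there. That is the whole of the change in this step.

Energies are electronic, at B3LYP-D3(BJ)/def2-SVP; the barrier is counted from the complex of the two partners; each number in a solvent rests on single points at the gas-phase geometries and is set against the gas phase; 0.5 kcal/mol or less counts as about the same. For this step the calculation finds a barrier of 10.4 kcal/mol in the gas phase. For acetonitrile, the conductor-like model raises the barrier by 0.3 kcal/mol; SMD leaves it unchanged to the tenth of a kcal/mol: both count as about the same as in the gas phase. For toluene, the conductor-like model raises the barrier by 0.2 kcal/mol; SMD lowers it by 0.5 kcal/mol: both count as about the same as in the gas phase. Acetonitrile and toluene leave the barrier about where the other does, 0.1 kcal/mol apart, both in the conductor-like model. By charge is meant the IAO charge. As drawn, the labelled atoms are C1, N8, C6, C7 and C4, and the bonds that change at them are C1-C7, C6-C4, C7-C4 and C1-N8. Signs aside, the labelled atoms bear 0.15 e less charge at the transition state than at the reactant end of the path. Of every 100 steps computed alike whose labelled atoms bear over 0.10 e less charge, signs aside, at the transition state, acetonitrile in the conductor-like model lowers the barrier in 31, leaves it about the same in 36 and raises it in 33: this step is one of the 36 with about the same barrier; in SMD acetonitrile leaves this step's barrier about the same.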